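Step to work through: `C[C:2]1=[C:3](C)[C@@H:6]2CC[C@H:4]1[C:9]2=[O:5]>>C[C:2]1=[CH:4]CC[CH:6]=[C:3]1C.[C-:9]#[O+:5]`. As drawn, from left to right, this step is a cheletropic loss of carbon monoxide from a cyclic ketone to a diene.

Reading the drawing, left side. This is one molecule, a bridged bicyclic ketone. The carbonyl carbon C9 bears O5 through a double bond and forms a one-atom bridge between C4 and C6. Each of those two carbons carries one hydrogen. Next to them stand the alkene carbons, C2 beside C4 and C3 beside C6, with a methyl group on each.

Right side: two molecules. One is a six-membered carbocycle with two ring double bonds joined through a single bond, a conjugated diene. In it, C2 and C3 are the inner diene carbons, with the methyl groups, and C4 and C6 are the outer ones. The other molecule is carbon monoxide, with a formal negative charge on C9 and a formal positive charge on O5.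

Two bonds break: C6-C9 and C4-C9. C9 leaves the ring system with O5 as its one partner, and C9-O5 rises to a triple bond. No new link appears between atoms that were unbonded on the left. What is new in the ring is where the double bonds stand: C6-C3 rises to a double bond, C2-C4 rises to a double bond, and C3-C2 drops to a single bond.

The class is one in which one molecule becomes two; geometries, harmonic frequencies and energies are all computed at B3LYP-D3(BJ)/def2-SVP in the gas phase; both reaction energies are taken between the separate, relaxed molecules of the two sides, the reactant side's energy being taken off the product side's. This step has an electronic reaction energy of 12.9 kcal/mol; with zero-point energy it stands at 9.0 kcal/mol: a correction of -3.9 kcal/mol. Zero-point energy is what vibrations hold even at absolute zero; one molecule ends as two, so some vibrations have turned into free motion, and the product side holds less zero-point energy. Across all classes, over 8,144 computed steps in which one molecule becomes two (none larger than 24 non-hydrogen atoms), the corrections centre on a median of -3.8 kcal/mol, with four in five between -5.0 kcal/mol and -2.4 kcal/mol; for a step whose class is not counted, that gives: electronic reaction energy less 3.8 kcal/mol, margin 1.4 kcal/mol. Set apart as this class, 454 counted steps show a median correction of -4.1 kcal/mol, with -4.3 kcal/mol to -3.8 kcal/mol for four in five; this step's own correction lies inside that range. The finer rule puts the reaction energy with zero-point energy of a further step of the class at its electronic reaction energy less 4.1 kcal/mol, margin 0.3 kcal/mol, as far as that range reaches from the median; neither margin says how accurate a reaction energy is at this level: each measures the spread of the correction. For this step the count of molecules alone leads to 9.1 kcal/mol, the calculation to 9.0 kcal/mol: a gap of 0.1 kcal/mol, inside the count's margin of 1.4 kcal/mol. With the class known, 12.9 kcal/mol less 4.1 kcal/mol comes to 8.8 kcal/mol, which leaves 0.2 kcal/mol to the computed 9.0 kcal/mol, inside the class's margin of 0.3 kcal/mol; here the coarser rule comes nearer.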